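`N[CH2:3][N:1]=[C:9]=O`

Let us start at the left of the board and read what sits where. The reactant has an amino group on C3, and C3 also carries two hydrogens, one of them named H3, and the nitrogen N1. N1 is double-bonded to C9, and C9 is double-bonded to an oxygen, so the chain ends in an isocyanate group. C3 and C9 are the two carbons on either side of N1.

Now we write the whole step out: `N[CH2:3][N:1]=[C:9]=O>>N/[CH:3]=[N:1]/[CH:9]=O`.

We read across the arrow. The amino group stays on C3, the oxygen stays on C9, and N1 keeps the same two neighbours. What moves is H3, which goes from C3 to C9, and C9 ends up as the carbon of a formyl group. So C9-H3 forms and C3-H3 breaks. C3-N1 rises to a double bond, and N1-C9 drops to a single bond. The hydrogen travels across N1, from one flanking carbon to the other, and at the transition state the reacting atoms form a ring of four atoms.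

That leaves us with three things to ask. How high is the pass between these two structures? Where along the path does the transition state lie? And do C3-H3 and C9-H3 change together or one after the other?

We need two conventions on the board. For the energies, unless something else is named, an energy here is an electronic energy at B3LYP-D3(BJ)/def2-SVP in the gas phase, and a barrier is counted from the minimum at the reactant end of the path. For the bonds, charges are IAO charges and bond orders are Wiberg bond orders in the IAO basis.

We walk from the reactant end, and the atom to keep our eyes on is H3, with its distance to each of the two carbons. 7% into the stretch of the path in which the bonds change, the electronic energy at B3LYP-D3(BJ)/def2-SVP in the gas phase stands at 35.2 kcal/mol above the minimum at the reactant end of the path; C9-H3 is 1.81 Å long (bond order 0.05), C3-H3 is 1.18 Å long (0.83).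

Next we go on to the top of the pass and ask where it lies. The transition state comes at 53% of the stretch of the path in which the bonds change. For the height of that pass the calculation gives a barrier in electronic energy above the minimum at the reactant end of the path at B3LYP-D3(BJ)/def2-SVP in the gas phase that comes to 56.3 kcal/mol; beside it stands a barrier in electronic energy above the minimum at the reactant end of the path at ωB97M-V/def2-TZVP//B3LYP-D3(BJ)/def2-SVP in the gas phase that comes to 57.7 kcal/mol.

Now we take the two bonds to the travelling hydrogen, each on its own. C9-H3 reaches half of its change at 56% of the stretch of the path in which the bonds change, and C3-H3 reaches half of its change at 44% of that stretch. On the position of the saddle point, judged by how far the bond changes have come, the transition state is central. And for the shape of the whole profile, the path has a single stage.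

We cross the saddle point and look again at the hydrogen between the two carbons, now on the far side of the pass. 94% into the stretch of the path in which the bonds change, the electronic energy at B3LYP-D3(BJ)/def2-SVP in the gas phase stands at 43.2 kcal/mol above the minimum at the reactant end of the path; C9-H3 is 1.17 Å long (bond order 0.80), C3-H3 is 1.86 Å long (0.04). At 94% of that stretch the path is not yet at its end: the energy there lies 43.6 kcal/mol above the minimum at the product end of the path. The calculation gives a reaction energy of -0.4 kcal/mol in electronic energy between the minima at the two ends of the path at B3LYP-D3(BJ)/def2-SVP in the gas phase.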